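Which bonds change in the step `[H][H].NNN=[C:6]=[O:4]>>NN/N=[CH:6]/[OH:4]`, and at which atoms? The ring of four reacting atoms at the saddle point holds C6, O4, Ha and Hb, in that order round the ring. In this step a carbon-hydrogen bond forms, a hydrogen-oxygen bond forms, a hydrogen-hydrogen bond breaks and a carbon-oxygen double bond becomes a single bond; the steps of its class, steps that start from two molecules, taken from a public data set and computed anew, all share this pattern of bonds between the same elements. For the class it counts which bonds change and which of them share an atom, nothing else in the molecules; no member has more than 9 non-hydrogen atoms. One molecule is dihydrogen, `[H][H]`, two atoms, Ha and Hb, joined by a single bond. The other, `NNN=[C:6]=[O:4]`, is an open chain of three nitrogen atoms capped by one carbon and one oxygen. The terminal nitrogen carries two hydrogens, the middle nitrogen carries one, and the third carries none. That third nitrogen is doubly bonded to C6, and C6 is doubly bonded to O4, so C6 bears no hydrogen and O4 has C6 as its one neighbour. Ha-Hb breaks. C6-Hb forms at the carbon end of the reacting double bond, and O4-Ha forms at its oxygen end. C6-O4 drops to a single bond. The product, `NN/N=[CH:6]/[OH:4]`, is new in two places: C6 now bears Hb, and O4 now bears Ha as a hydroxyl group on that carbon. B3LYP-D3(BJ)/def2-SVP, gas phase, for energies, geometries and harmonic frequencies alike; in this class two molecules meet at the saddle point, and both barriers count from the separated molecules. No vibration is ever at rest; what all of them keep at absolute zero is the zero-point energy, and its change enters the barrier. A correction of +1.7 kcal/mol leads from this step's barrier of 64.1 kcal/mol in electronic energy to 65.8 kcal/mol with zero-point energy. The class is counted over 44 steps: their median correction is +1.8 kcal/mol, and four in five of them fall between +1.1 kcal/mol and +3.0 kcal/mol; the step told here lies inside that range. A margin of 1.2 kcal/mol around the electronic barrier plus 1.8 kcal/mol took in at least four in five of these steps: keep it for a further step. Tried on this step: 64.1 kcal/mol and 1.8 kcal/mol add up to 65.9 kcal/mol; the calculation gives 65.8 kcal/mol: 0.1 kcal/mol off, inside the margin.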